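Which bonds have to be made and which broken, between which labelled atoms, on the way across `CC(C)(C)c1co[c:7]([N:1]=[N+:2]=[N-:3])[n:4]1>>CC(C)(C)c1co[c:7]2[n:1][n:2][n:3][n:4]12`?

The step drawn here, read from left to right, is an azide-tetrazole ring closure.

One new bond is drawn, N4-N3, and no bond is drawn as broken. On the left stands a single molecule, an oxazole: a five-membered ring of C7, N4, two further carbons and one oxygen. C7 carries the azide chain through N1, with N2 in the middle of the chain holding the formal plus charge and N3 at the free end holding the formal minus charge. N4 is the ring nitrogen, and it carries no group of its own. The tert-butyl group stands on the ring carbon next to N4, and the ring oxygen stands on C7.

On the right there is again a single molecule, with the same atoms. It has two five-membered rings sharing the edge C7-N4. The new ring is made of C7, N1, N2, N3 and N4, one carbon and four nitrogens, and the formal charges of the chain are gone. N4 now has three ring bonds, where the left side gives it two. Written with localised double bonds, C7-N1 rises to a double bond, and C7-N4 and N1-N2 each drop to a single bond.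

Throughout this class one molecule becomes another; geometries, harmonic frequencies and energies are all computed at B3LYP-D3(BJ)/def2-SVP in the gas phase; each reaction energy is the difference between the reactant and the product, each at its lowest located minimum: what the product side has, less what the reactant side has; free energies are for ideal gases at 298.15 K, each species at 1 atm. The electronic reaction energy of this step, 12.7 kcal/mol, becomes 14.9 kcal/mol in free energy: the correction amounts to +2.2 kcal/mol. The number of molecules stays the same, so translation and nearly all rotation carry over: the entropy term alone comes to +1.8 kcal/mol; beside the entropy term stands +0.4 kcal/mol of zero-point energy and thermal enthalpy. Over 14,077 computed steps of every class in which one molecule becomes another (up to 26 non-hydrogen atoms), the median correction is 0.0 kcal/mol, four in five from -1.7 kcal/mol to +2.8 kcal/mol; so a step of no known class is estimated by its electronic reaction energy unchanged, with 2.8 kcal/mol as the margin. Among 401 counted steps of this class the median correction is +2.2 kcal/mol; +1.9 kcal/mol to +2.7 kcal/mol holds four in five; the step told here stands inside that range. For a further step of the class: add 2.2 kcal/mol to its electronic reaction energy to obtain the one in free energy; margin 0.5 kcal/mol (how far that range reaches from its median); it is the correction's spread that the margin measures: how accurate the reaction energy is at this level is another matter. Worked on this step, the rule by the count of molecules keeps 12.7 kcal/mol; computed: 14.9 kcal/mol; 2.2 kcal/mol apart, inside the count's margin of 2.8 kcal/mol. The class's rule on this step: 12.7 kcal/mol plus 2.2 kcal/mol gives 14.9 kcal/mol, which is the computed value to the tenth; the nearer estimate is the class's.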